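`[CH:6]#[N+:9][O-:3].CS(=O)(=O)/[N:7]=[CH:8]/C`

The bonds to be made are C6-N7 and O3-C8, in the reaction `[CH:6]#[N+:9][O-:3].CS(=O)(=O)/[N:7]=[CH:8]/C>>CS(=O)(=O)[N:7]1[CH:6]=[N:9][O:3][C@@H:8]1C`. As drawn, from left to right, this step is a 1,3-dipolar cycloaddition of a nitrile oxide to an imine. The nitrile oxide `[CH:6]#[N+:9][O-:3]` carries a single hydrogen on C6; N9 bears the formal positive charge, O3 bears the formal negative charge, and C6-N9 is drawn as a triple bond. The imine `CS(=O)(=O)/[N:7]=[CH:8]/C` has its double bond between N7 and C8, with a methanesulfonyl group on N7 and a methyl group and one hydrogen on C8. The new bond C6-N7 joins the carbon of the nitrile oxide to the imine nitrogen, and the new bond O3-C8 joins the oxygen of the nitrile oxide to the imine carbon. C6-N9 drops to a double bond, and N7-C8 drops to a single bond. The product `CS(=O)(=O)[N:7]1[CH:6]=[N:9][O:3][C@@H:8]1C` is a ring of five atoms, running N7, C6, N9, O3, C8, and it carries no formal charges. In this ring C8 is a stereocentre, bonded to O3, N7, the methyl group and hydrogen, and it is drawn as one enantiomer. Every structure stays as optimised in the gas phase; a solvent model changes the energy alone; each barrier stands above the separated molecules; all barriers rest on electronic energies from B3LYP-D3(BJ)/def2-SVP. The barrier of this step is 7.0 kcal/mol in the gas phase, 10.8 kcal/mol in a conductor-like polarizable continuum model of acetonitrile; that makes a shift of +3.8 kcal/mol. Taking the 73 counted steps of the class together, a median shift of +2.2 kcal/mol is found, and a span of +0.6 kcal/mol to +3.2 kcal/mol for eight of ten; this step, itself counted, lies above that span. Turning to a further step of this class, its barrier in the gas phase plus 2.2 kcal/mol stands for the one in the conductor-like model of acetonitrile, the margin being 1.6 kcal/mol, the span's greatest distance from the median; the margin tells how well the one medium's barrier can stand in for the other's, nothing on the continuum model's accuracy; more than half of the median shift is margin here (1.6 kcal/mol of 2.2 kcal/mol): the direction carries to a further step, the size much less so. Carried out on this step, the rule gives 7.0 kcal/mol plus 2.2 kcal/mol, that is 9.2 kcal/mol; the barrier computed in the conductor-like model of acetonitrile is 10.8 kcal/mol; the gap, 1.6 kcal/mol, lies inside the margin; with nothing added the gap would be 3.8 kcal/mol; a step past the span's end nearer the median may still be inside the margin, which goes by the longer side.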